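We start at the whiteboard with the frontier orbitals of the two molecules in this step: `CS(=O)(=O)[N:9]=[N+:7]=[N-:6].COC[C:5](C)=[CH2:8]>>COC[C@:5]1(C)[N:9](S(C)(=O)=O)[N:7]=[N:6][CH2:8]1`. Partner A is `CS(=O)(=O)[N:9]=[N+:7]=[N-:6]`, which bears N6, N7 and N9, and partner B is `[CH2:8]=[C:5](C)COC`, which bears C5 and C8. For partner A the calculation has the HOMO of partner A at -8.2 eV at B3LYP-D3(BJ)/def2-SVP and the LUMO of partner A at -2.1 eV at B3LYP-D3(BJ)/def2-SVP. Partner B brings the HOMO of partner B at -6.7 eV at B3LYP-D3(BJ)/def2-SVP and the LUMO of partner B at 0.5 eV at B3LYP-D3(BJ)/def2-SVP. Which pairing of a filled orbital with an empty one lies closer? The gap from the HOMO of partner A to the LUMO of partner B at B3LYP-D3(BJ)/def2-SVP, 8.8 eV, is larger than the gap from the HOMO of partner B to the LUMO of partner A at B3LYP-D3(BJ)/def2-SVP, 4.6 eV.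

The step drawn here, read from left to right, is a 1,3-dipolar cycloaddition of an azide to an alkene.

Now let us read the drawn structures. N9 carries the methylsulfonyl group, and N7 and N6 continue the nitrogen chain. C5 carries a methyl group and a methoxymethyl group, while C8 is a plain methylene end. Two bonds form, N9-C5 and N6-C8. C5-C8 drops to a single bond, and N9-N7 drops to a single bond. The product holds a five-membered ring. What does the transition state look like, what does it cost to bend each partner into shape, how high is the pass, and where does the step end?

The optimised saddle point, with a single imaginary frequency of 331i cm-1, has lengths of 2.25 Å for N9-C5 and 2.12 Å for N6-C8 at the transition state. The finished ring has an N9-C5 distance of 1.49 Å at the product end of the path and an N6-C8 distance of 1.47 Å. We fix our terms here: the charges are IAO charges and the bond orders are of Wiberg's kind, in the IAO basis, at B3LYP-D3(BJ)/def2-SVP. How far have the two new bonds come? The saddle point shows an N9-C5 bond order of 0.23 at the transition state and an N6-C8 bond order of 0.37. Along the nitrogen chain we read an N9-N7 bond order of 1.36 and an N7-N6 bond order of 2.12. The two forming bonds have made 31% of their change in bond order on average. This is an early transition state. And how many stages do we count on the way? The path has a single stage.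

Energies come next, and we need a convention for them: unless something else is named, an energy here is an electronic energy at ωB97M-V/def2-TZVP on geometries from B3LYP-D3(BJ)/def2-SVP in the gas phase and a barrier is counted from the complex of the two partners. What does the bending cost each partner? The electronic distortion energy of partner A at B3LYP-D3(BJ)/def2-SVP in the gas phase, 26.6 kcal/mol, is larger than that of partner B, 7.6 kcal/mol. Against that bill stands an electronic interaction energy of -27.2 kcal/mol between the two distorted partners at the transition state at B3LYP-D3(BJ)/def2-SVP in the gas phase. The 26.6 kcal/mol of electronic energy to distort partner A, the 7.6 kcal/mol of electronic energy to distort partner B and the electronic interaction energy of -27.2 kcal/mol between them add up to the barrier of 7.0 kcal/mol in electronic energy above the separated molecules at B3LYP-D3(BJ)/def2-SVP in the gas phase.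

How high is the pass on our chosen scale? The calculation puts the step at a barrier of 23.7 kcal/mol above the complex of the two partners, in electronic energy at ωB97M-V/def2-TZVP//B3LYP-D3(BJ)/def2-SVP in the gas phase. And where does the step end? The path closes with a -25.3 kcal/mol reaction energy between the minima at the two ends of the path, in electronic energy at ωB97M-V/def2-TZVP//B3LYP-D3(BJ)/def2-SVP in the gas phase.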